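What is the barrier of this step in two kinds of calculation, where does the difference between them stand among steps of the same class, and what allowance does that give for a next step?

In `[H]/N=[CH:5]\[N:1](C)[C:4](=O)[CH:2]=C>>C[N:1]=[C:4]=O.[H]/N=[CH:5]\[CH:2]=C`, N1 bears a methyl group and stands between C5 and the carbonyl carbon C4; C5 bears one hydrogen and a double bond to an imine nitrogen that carries its own hydrogen; C4 bears the carbonyl oxygen and C2; C2 bears one hydrogen and a double bond to a terminal methylene carbon.

This step is classed by the bonds that change in it: a carbon-carbon bond forms, a carbon-carbon bond breaks, a carbon-nitrogen bond breaks and a carbon-nitrogen single bond becomes a double bond; the other members are steps that start from one molecule, taken from two public data sets and computed anew, that share this pattern. In the steps of one class the same bonds change and the same ones share an atom; the members have at most 10 non-hydrogen atoms.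

The reactant `[H]/N=[CH:5]\[N:1](C)[C:4](=O)[CH:2]=C` is an open chain, and N1 is the one atom in it that carries three carbons. The reacting atoms are joined in the drawing as the chain C5-N1-C4-C2. C5-C2 forms between the two ends of that chain, and C4-C2 and N1-C5 break. At the saddle point the reacting atoms form a ring of four atoms. Two molecules leave the step. In methyl isocyanate `C[N:1]=[C:4]=O`, N1-C4 rises to a double bond, and C4 now bears two double bonds, one to N1 and one to oxygen. In `[H]/N=[CH:5]\[CH:2]=C`, C5 now bears the vinyl carbon C2 in place of N1.

Counted from the minimum at the reactant end of the path: electronic energies, gas phase, geometries from B3LYP-D3(BJ)/def2-SVP throughout. Between B3LYP-D3(BJ)/def2-SVP and ωB97M-V/def2-TZVP this step's barrier moves by +3.6 kcal/mol: from 79.4 kcal/mol to 83.0 kcal/mol. Among the 162 steps of its class computed alike the median move is +2.0 kcal/mol; between -2.4 kcal/mol and +4.5 kcal/mol lie eight of ten: this step lies inside that span. A median move of +2.0 kcal/mol is less than the scatter around it: the allowance counts for more than the median; for a next step computed alike expect the barrier at ωB97M-V/def2-TZVP within 4.4 kcal/mol of its barrier at B3LYP-D3(BJ)/def2-SVP plus the class's median: eight of ten or more of the counted steps lay inside. If nothing is added, this step's barrier at B3LYP-D3(BJ)/def2-SVP is 3.6 kcal/mol off the one at ωB97M-V/def2-TZVP; the class's median added gives a sum of 81.4 kcal/mol, 1.6 kcal/mol away: within the allowance. This step is one of the 162 steps counted.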